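In `C[c:2]1[n:4][cH:6][n:5]([CH3:3])[cH:7]1>>C[C:2]1=[N:4][C@@H:6]([CH3:3])[N:5]=[CH:7]1`, C3-C6 forms and C3-N5 breaks. C3 is the carbon of the methyl group on N5, and C6 is the ring carbon between N4 and N5, so the methyl group passes from a ring nitrogen to the carbon next to it. C6 keeps its hydrogen and gains the methyl group, which gives it four neighbours in the product. The ring is five-membered on both sides of the arrow.

What becomes of the other ring bonds? N5-C7 rises to a double bond, and N4-C2 rises to a double bond. C6-N4 drops to a single bond, and C2-C7 drops to a single bond. The methyl group on C2 stays in place.

Where do the structures for this step come from? The saddle point and the minima on both sides were optimised at B3LYP-D3(BJ)/def2-SVP, and every other level here is a single point on those structures. Two questions are open: how high is the barrier at each level, and what separates the two ends of the path? Energies are given in electronic energy at B3LYP-D3(BJ)/def2-SVP in the gas phase, unless something else is named, and a barrier is counted from the minimum at the reactant end of the path.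

What does a change of level do to the barrier? In the calculation, going from B3LYP-D3(BJ)/def2-SVP to M06-2X/def2-TZVP//B3LYP-D3(BJ)/def2-SVP, in electronic energy in the gas phase, lowers the barrier, counted from the minimum at the reactant end of the path, by 2.7 kcal/mol. For the other single point, going from B3LYP-D3(BJ)/def2-SVP to ωB97M-V/def2-TZVP//B3LYP-D3(BJ)/def2-SVP, in electronic energy in the gas phase, lowers the barrier, counted from the minimum at the reactant end of the path, by 3.6 kcal/mol.

How high, then, is the barrier itself at each level? As computed, with the saddle point and the minima on both sides kept as optimised at B3LYP-D3(BJ)/def2-SVP, the barrier in electronic energy above the minimum at the reactant end of the path in the gas phase comes to 62.5 kcal/mol at B3LYP-D3(BJ)/def2-SVP, 59.8 kcal/mol at M06-2X/def2-TZVP and 59.0 kcal/mol at ωB97M-V/def2-TZVP.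

What remains is the energy between the two ends of the path. The step carries a reaction energy of 11.7 kcal/mol in electronic energy between the minima at the two ends of the path at B3LYP-D3(BJ)/def2-SVP in the gas phase. Next comes a reaction energy of 11.3 kcal/mol in electronic energy between the minima at the two ends of the path at M06-2X/def2-TZVP//B3LYP-D3(BJ)/def2-SVP in the gas phase. Last stands a reaction energy of 8.3 kcal/mol in electronic energy between the minima at the two ends of the path at ωB97M-V/def2-TZVP//B3LYP-D3(BJ)/def2-SVP in the gas phase.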